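In the reactant `C[CH2:4][C@H:5](C=O)[N+:7](C)(C)[O-:9]`, C5 carries a formyl group, one hydrogen and the amine oxide nitrogen N7, and the neighbouring carbon C4 carries a methyl group and two hydrogens, among them H4. The products as drawn are `C/[CH:4]=[CH:5]\C=O` and `C[N:7](C)[OH:9]`. The step drawn here, read from left to right, is a Cope elimination. N7 bears two methyl groups and O9, with a formal positive charge on N7 and a formal negative charge on O9. H4 passes from C4 to O9: the H4-C4 bond breaks and the H4-O9 bond forms. The C5-N7 bond breaks as well, and C4-C5 rises to a double bond. Across that double bond, the methyl group on C4 and the formyl group on C5 are drawn cis. C5, a drawn stereocentre in the reactant, is a doubly bonded carbon in the product. Both products are drawn without formal charges. One level serves throughout, B3LYP-D3(BJ)/def2-SVP, and the energies are electronic; as its zero a barrier has the reactant at its lowest located minimum; nothing was optimised in a solvent model: the gas-phase geometries are kept, and the energy in such a model is computed on them as they are. For this step a barrier of 11.9 kcal/mol in the gas phase stands beside one of 14.7 kcal/mol in a conductor-like polarizable continuum model of toluene: the change of medium shifts the barrier by +2.8 kcal/mol. Taking the 73 counted steps of the class together, this change of medium moves the barrier by +2.4 kcal/mol in the median; +1.4 kcal/mol to +3.0 kcal/mol covers eight of ten steps; this step, itself counted, lies within that span. When a further step of the class is taken up, add 2.4 kcal/mol to the value in the gas phase, and the result estimates that step's barrier in the conductor-like model of toluene, in most cases within 1.0 kcal/mol (so far does the span reach from its median); the margin is on the shift alone, not on how true the continuum model is. Taking this step as the case, 11.9 kcal/mol plus 2.4 kcal/mol is 14.3 kcal/mol, while the conductor-like model of toluene gives 14.7 kcal/mol, a distance of 0.4 kcal/mol, inside the margin; with nothing added the gap would be 2.8 kcal/mol.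

How often such an estimate holds was counted on some computed cases of the class; for further cases it may hold less often.

This step's gas-phase barrier is better taken from ωB97M-V/def2-TZVP, which on the same geometries gives 25.6 kcal/mol.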